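`N#C[c:6]1[cH:8][cH:5]o[cH:1]1.CC1(C)CC(C)(C)[C:7]1=[S:2]>>CC1(C)CC(C)(C)[C:7]12[C@H:5]1O[C@H:1]([C:6](C#N)=[CH:8]1)[S:2]2`

`Br[c:6]1[cH:8][cH:5]o[cH:1]1.CC1(C)CC(C)(C)[C:7]1=[S:2]>>CC1(C)CC(C)(C)[C:7]12[C@H:5]1O[C@H:1]([C:6](Br)=[CH:8]1)[S:2]2`

Each of the two reactions drawn here, read from left to right, is a hetero-Diels-Alder reaction of a diene with a thiocarbonyl compound.

The cyano member and the bromo member share one partner and one set of reacting atoms. The partner is a thioketone, a four-membered carbocycle whose ring carbon C7 is double-bonded to the sulfur S2. C7 is flanked by two ring carbons bearing two methyl groups each, and a methylene closes the ring. The diene of each member is a furan: C1 and C5 are the two ring carbons bonded to the oxygen, and C6 and C8 complete the five-membered ring. In both reactions two bonds form, C5-C7 and C1-S2, and no bond breaks outright. C7-S2 drops to a single bond, as do C5-C8 and C6-C1, and C8-C6 rises to a double bond.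

The one group that changes sits on C6: a cyano group in the cyano member, a bromine atom in the bromo member. C6 forms neither new bond. It is bonded directly to C1, an atom of the new C1-S2 bond, and C8 stands between it and C5. Each product is a bicycle: a six-membered ring of C5, C7, S2, C1, C6 and C8, bridged between C1 and C5 by the furan oxygen. C7 is a spiro centre shared with the intact four-membered ring, and the group of each member stays on C6, now a carbon of the C8-C6 double bond.

For either member a barrier is the height above the separated molecules; a gap is called only where it is larger than 1.0 kcal/mol; the level B3LYP-D3(BJ)/def2-SVP and the gas phase apply to every barrier here; each structure is optimised at B3LYP-D3(BJ)/def2-SVP, and the harmonic frequencies are computed on it at the same level; a free energy here means 298.15 K and an ideal gas at 1 atm for every molecule; at the saddle point the two molecules move as one: of two molecules' translation and rotation only one molecule's is left, and the free energy counts that loss where the electronic energy does not.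

The cyano member comes to a barrier of 15.9 kcal/mol in electronic energy, the bromo member to one of 14.3 kcal/mol, a gap of 1.6 kcal/mol with the bromo member as the lower.

For the cyano member the barrier in free energy is 31.3 kcal/mol, for the bromo member it is 29.8 kcal/mol; between the two lies a gap of 1.5 kcal/mol, the bromo member being the lower.

From electronic energy to free energy the cyano member's barrier moves by +15.4 kcal/mol and the bromo member's by +15.5 kcal/mol; the gap, the bromo member's barrier less the cyano member's, goes from -1.6 kcal/mol to -1.5 kcal/mol: a move of 0.1 kcal/mol.

With 80 pairs of 107 reactions of this class counted, barriers move by 14.8 kcal/mol in the median, gaps by 0.2 kcal/mol, each taken without its sign; in eight of ten pairs the gap moves by 0.6 kcal/mol at most; 57 of the pairs have a gap that is called in electronic energy: in free energy the order is kept in 54 of these, turned round in none and too close to call in 3; this pair is among those counted.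

Turning to a further pair of the class, carry the gap over from electronic energy to free energy unchanged and allow 0.6 kcal/mol, which covers eight cases of ten; the barriers themselves move at least twice as far: 14.8 kcal/mol in the median against 0.2 kcal/mol; these numbers are on the change of the kind of energy alone, not on how true the harmonic treatment is.

This pair's own move of the gap, 0.1 kcal/mol, lies within the 0.6 kcal/mol that covers eight cases of ten; the bromo member has the lower barrier in electronic energy and in free energy alike: the order holds.

How often such an estimate holds was counted on some computed cases of the class; for further cases it may hold less often.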